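`C[CH:4]=[O:2].N[CH:8]=[CH2:3]`

What do the drawn structures show? In both members the aldehyde `C[CH:4]=[O:2]` meets an alkene whose carbon C8 bears an amino group and whose other carbon, C3, is a methylene end. In the aldehyde, C4 carries a methyl group and a hydrogen and is doubly bonded to O2. The hydrogen member reads `C[CH:4]=[O:2].N[CH:8]=[CH2:3]>>C[CH:4]1[O:2][CH2:3][CH:8]1N`. The amino member reads `C[CH:4]=[O:2].N[C:8](N)=[CH2:3]>>C[CH:4]1[O:2][CH2:3][C:8]1(N)N`.

Which bonds must change? C4-C8 forms and O2-C3 forms. C8-C3 drops to a single bond, and C4-O2 drops to a single bond. The product of each member is an oxetane, a ring of four atoms as drawn, and at the transition state the reacting atoms form a ring of four atoms.

What is changed, and where does it sit? In the alkene `[CH2:3]=[CH:8]N` C8 has one hydrogen beside its amino group. In `[CH2:3]=[C:8](N)N` that hydrogen is replaced by a second amino group. The change stands directly on C8, an atom that takes on a new bond, and next to C3.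

What would one expect from the structures alone? The forecaster reasoned that an amino group on C8 pushes electron density onto C3 and leaves C8 poor in it. It reasoned that the polar demands of both new bonds would then be mismatched, with rich C3 meeting rich O2 and poor C8 meeting poor C4. The forecaster argued that a second amino group should sharpen this mismatch. It thought that the second donor would also tie the alkene into stronger conjugation, which would have to be given up as C8 pyramidalizes. The forecaster expected the hydrogen member to have the lower barrier, and it guessed the gap by assuming that the second amino group would add about as much again as the first.

How are the energies counted? Throughout, barriers are counted from the separate reactants, each as the data set optimised it on its own; unless something else is named they are given in electronic energy, in the gas phase, at B3LYP-D3/TZVP. The energies are the RGD1 data set's own, at B3LYP-D3/TZVP; the set assigned each saddle point to its reaction with a trained classifier and reports no path followed from any of them at a DFT level; bond orders and charges are ours, at B3LYP-D3(BJ)/def2-SVP on the data set's geometries.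

Which member has which barrier? The blind forecast that the hydrogen member would have the lower barrier holds: the barrier in electronic energy at B3LYP-D3/TZVP in the gas phase (above the separate reactants, each as the data set optimised it on its own) for the amino member, 73.2 kcal/mol, is higher than that for the hydrogen member, 65.8 kcal/mol.

How wide is the gap? From one member to the other, the barrier in electronic energy at B3LYP-D3/TZVP in the gas phase (above the separate reactants, each as the data set optimised it on its own) of the amino member lies 7.4 kcal/mol above that of the hydrogen member. On the size of that gap: the blind forecast of 4.0 kcal/mol for the gap by which the hydrogen member would lie below the other, both barriers taken in electronic energy at B3LYP-D3/TZVP in the gas phase (above the separate reactants, each as the data set optimised it on its own), came out 3.4 kcal/mol too small.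

What do the two product sides show? In the calculation, the reaction energy in electronic energy at B3LYP-D3/TZVP in the gas phase (between the molecules of the two sides, each as the data set optimised it on its own) for the amino member, 9.8 kcal/mol, is higher than that for the hydrogen member, 4.4 kcal/mol.

How far have C4-C8 and O2-C3 come at each saddle point? For this question, by bond order is meant the Wiberg bond order in the IAO basis, at B3LYP-D3(BJ)/def2-SVP on the data set's geometries. Set side by side, the two members are about the same in the mean share of their change in bond order that the two forming bonds have made, the share of its change in bond order that C4-C8 has made, the share of its change in bond order that O2-C3 has made and the synchronicity, all at the transition state.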